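Exam question: how high is the barrier of this azide-alkyne step, and how far does the number differ from one level of theory to another?

In `N#CC[N:8]=[N+:7]=[N-:4]` the azide nitrogen N8 carries a methylene group, and that methylene bears the cyano group. In `CCCC[C:3]#[CH:2]` the alkyne carbon C3 carries a butyl chain, and C2 carries a hydrogen. The step as drawn is `N#CC[N:8]=[N+:7]=[N-:4].CCCC[C:3]#[CH:2]>>CCCC[c:3]1[n:8](CC#N)[n:7][n:4][cH:2]1`. The step drawn here, read from left to right, is a 1,3-dipolar cycloaddition of an azide to an alkyne. N8-C3 forms and N4-C2 forms, so a ring closes through C3, N8, N7, N4 and C2. In the product C3 bears the butyl chain and stands next to N8, which keeps its substituent, while C2 keeps its hydrogen and stands next to N4.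

The structures alone leave two questions open. How high is the saddle point above the separated molecules, and how much energy lies between the two sides of the reaction? The saddle point and the minima on both sides were optimised at B3LYP-D3(BJ)/def2-SVP, and each further level below is a single point on those structures. What follows is electronic energy at B3LYP-D3(BJ)/def2-SVP in the gas phase, with each barrier counted from the separated molecules, wherever nothing else is named. The calculation arrives at a barrier that comes to 12.0 kcal/mol in electronic energy above the separated molecules at B3LYP-D3(BJ)/def2-SVP in the gas phase. For the whole step it finds a reaction energy of -74.9 kcal/mol in electronic energy between the separate, relaxed molecules of the two sides at B3LYP-D3(BJ)/def2-SVP in the gas phase.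

What do the other levels give? The next one keeps functional and basis set and leaves out the dispersion term. The step then shows a barrier that comes to 18.4 kcal/mol in electronic energy above the separated molecules at B3LYP/def2-SVP//B3LYP-D3(BJ)/def2-SVP in the gas phase. Its two ends give a reaction energy of -68.1 kcal/mol in electronic energy between the separate, relaxed molecules of the two sides at B3LYP/def2-SVP//B3LYP-D3(BJ)/def2-SVP in the gas phase. At B3LYP-D3(BJ)/def2-SVP, in electronic energy, the D3(BJ) dispersion term lowers the barrier, counted from the separated molecules, by 6.4 kcal/mol.

The next level changes the functional and keeps the basis set and a dispersion term. Here the step shows a barrier that comes to 12.1 kcal/mol in electronic energy above the separated molecules at PBE0-D3(BJ)/def2-SVP//B3LYP-D3(BJ)/def2-SVP in the gas phase. Its two ends give a reaction energy of -84.1 kcal/mol in electronic energy between the separate, relaxed molecules of the two sides at PBE0-D3(BJ)/def2-SVP//B3LYP-D3(BJ)/def2-SVP in the gas phase. In electronic energy in the gas phase, the change from B3LYP-D3(BJ)/def2-SVP to PBE0-D3(BJ)/def2-SVP//B3LYP-D3(BJ)/def2-SVP moves the barrier, counted from the separated molecules, by 0.1 kcal/mol: the two values count as about the same.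

The remaining three levels share one functional and differ in basis set. The opening member of this series has a barrier that comes to 16.5 kcal/mol in electronic energy above the separated molecules at M06-2X/6-31G(d)//B3LYP-D3(BJ)/def2-SVP in the gas phase. Its two ends give a reaction energy of -79.5 kcal/mol in electronic energy between the separate, relaxed molecules of the two sides at M06-2X/6-31G(d)//B3LYP-D3(BJ)/def2-SVP in the gas phase. In electronic energy in the gas phase, the change from B3LYP-D3(BJ)/def2-SVP to M06-2X/6-31G(d)//B3LYP-D3(BJ)/def2-SVP raises the barrier, counted from the separated molecules, by 4.5 kcal/mol.

The second basis set brings a barrier that comes to 19.0 kcal/mol in electronic energy above the separated molecules at M06-2X/6-311+G(d,p)//B3LYP-D3(BJ)/def2-SVP in the gas phase. Alongside it stands a reaction energy of -73.7 kcal/mol in electronic energy between the separate, relaxed molecules of the two sides at M06-2X/6-311+G(d,p)//B3LYP-D3(BJ)/def2-SVP in the gas phase. In electronic energy in the gas phase, the change from B3LYP-D3(BJ)/def2-SVP to M06-2X/6-311+G(d,p)//B3LYP-D3(BJ)/def2-SVP raises the barrier, counted from the separated molecules, by 7.0 kcal/mol.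

The third basis set brings a barrier that comes to 21.7 kcal/mol in electronic energy above the separated molecules at M06-2X/def2-TZVP//B3LYP-D3(BJ)/def2-SVP in the gas phase. Alongside it stands a reaction energy of -70.7 kcal/mol in electronic energy between the separate, relaxed molecules of the two sides at M06-2X/def2-TZVP//B3LYP-D3(BJ)/def2-SVP in the gas phase. In electronic energy in the gas phase, the change from B3LYP-D3(BJ)/def2-SVP to M06-2X/def2-TZVP//B3LYP-D3(BJ)/def2-SVP raises the barrier, counted from the separated molecules, by 9.7 kcal/mol.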